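Which bonds change in the step `Fc1cccc([N+:7](=[CH2:10])[CH-:1]/[CH:2]=[CH:8]\[CH3:3])c1>>Fc1cccc([N:7]([CH3:10])/[CH:1]=[CH:2]\[CH:8]=[CH2:3])c1`, and what barrier does the step have? In the reactant `[CH2:10]=[N+:7]([CH-:1]/[CH:2]=[CH:8]\[CH3:3])c1cccc(F)c1`, N7 carries the formal positive charge and bears three carbon groups: a phenyl ring with fluorine meta to N7, the methylene carbon C10, which has two hydrogens and a double bond to N7, and C1, which has one hydrogen and carries the formal negative charge. C1 is bonded to C2, C2 has a double bond to C8, and C8 bears the methyl carbon C3, with H3 among its three hydrogens. The step drawn here, read from left to right, is a [1,6] shift of hydrogen from a methyl group, cis to the dipole on the far carbon of the vinyl group, to the methylene end of a vinyl azomethine ylide, giving an N-methyl-1-aminodiene. As drawn, H3-C3 breaks and H3-C10 forms. C3-C8 rises to a double bond, C8-C2 drops to a single bond, C2-C1 rises to a double bond, and N7-C10 drops to a single bond. The product `[CH2:3]=[CH:8]/[CH:2]=[CH:1]\[N:7]([CH3:10])c1cccc(F)c1` has no formal charges: C10 is now a methyl carbon on N7, C3 is a terminal methylene, and N7 and C8 stand cis across the new C2-C1 double bond. Gas phase, electronic energies, barriers from the reactant at its lowest located minimum; the geometries come from B3LYP-D3(BJ)/def2-SVP. This step's barrier is 7.1 kcal/mol at B3LYP/def2-SVP and 5.0 kcal/mol at B3LYP-D3(BJ)/def2-SVP: it moves by -2.1 kcal/mol. In its class 127 steps are computed alike, median move -1.5 kcal/mol; between -2.2 kcal/mol and -0.2 kcal/mol fall eight of ten moves: this step lies inside that span. The B3LYP-D3(BJ)/def2-SVP barrier of a next step computed alike is estimated from its B3LYP/def2-SVP barrier by adding the class's median, and 1.3 kcal/mol is the allowance: of the steps counted, eight of ten or more bear that out. Left as it stands, this step's 7.1 kcal/mol at B3LYP/def2-SVP lies 2.1 kcal/mol from its barrier at B3LYP-D3(BJ)/def2-SVP; once the median is added the distance is 0.6 kcal/mol (the sum: 5.6 kcal/mol): within the allowance. None of the 127 steps counted is this step.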